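How far have the two reacting bonds come at the saddle point of this step, and how high does that saddle point stand?

The step as drawn: `C[C:1]([O:2][CH2:3][C:7](c1ccccc1)=[CH2:9])=[S:8]>>C[C:1](=[O:2])[S:8][CH2:9][C:7](c1ccccc1)=[CH2:3]`.

As drawn, from left to right, this step is a concerted [3,3] rearrangement of an O-allylic thiono compound to the S-allylic thiolo compound.

Reading the structures: C1 carries a methyl group, a double bond to S8 and a single bond to O2. O2 is joined to the methylene carbon C3, and C3 to C7. C7 carries the phenyl ring and a double bond to the methylene carbon C9. Neither C3 nor C9 bears a substituent. S8-C9 forms and O2-C3 breaks. Comparing the two drawings, C1-O2 rises to a double bond, S8-C1 drops to a single bond, C3-C7 rises to a double bond and C7-C9 drops to a single bond.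

Open points: how long are the two reacting bonds at the saddle point, and which has come further?

At the transition state the reacting atoms form a ring of six atoms, in a chair. The optimised structure has S8-C9 at 2.58 Å and O2-C3 at 1.89 Å at the transition state. It also has a single imaginary frequency of 439i cm-1. Which bond carries the stretching in that mode? Of the stretching of the two forming and breaking bonds in the imaginary mode, O2-C3 makes up 80%.

Now progress, with one convention noted: by bond order is meant the Wiberg bond order in the IAO basis, by charge the IAO charge, at B3LYP-D3(BJ)/def2-SVP. The saddle point carries an S8-C9 bond order of 0.29 at the transition state and an O2-C3 bond order of 0.44. At the transition state, S8-C9 is less advanced than O2-C3. In numbers, S8-C9 has made 30% of its change in bond order at the transition state, and O2-C3 has made 51% of its change in bond order.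

Where between reactant and product does this structure lie? This is a central transition state, and on average the two forming and breaking bonds stand at 40% of their change in bond order at the transition state. Along the path the bonds change in one stage.

Next, the height. The level here is ωB97M-V/def2-TZVP//B3LYP-D3(BJ)/def2-SVP in the gas phase and the kind of energy electronic energy, save where another is named; a barrier is measured from the reactant at its lowest located minimum. The calculation puts the step at a barrier of 33.7 kcal/mol at ωB97M-V/def2-TZVP//B3LYP-D3(BJ)/def2-SVP in the gas phase, in electronic energy, above the reactant at its lowest located minimum.

And where does the step end? The path closes with a -13.5 kcal/mol reaction energy at ωB97M-V/def2-TZVP//B3LYP-D3(BJ)/def2-SVP in the gas phase, in electronic energy, between the reactant and the product, each at its lowest located minimum.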